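A: Take the step as drawn: `c1ccccc1NC(c1nn([c:5]c1N(C(=O)c1ccc(cc1Cl)Cl)C[CH:9]=[CH2:1])CC)=O>>n1(nc(c2N(C[C@H:9]([CH2:1])[c:5]21)C(c1c(cc(Cl)cc1)Cl)=O)C(=O)Nc1ccccc1)CC`. C5 is the radical carbon of the ring, with the ring nitrogen bearing the ethyl group on one side and, on the other, the ring carbon that carries the amide nitrogen. That nitrogen holds the dichlorobenzoyl group and the allyl chain. The next ring carbon along holds the phenyl amide group.

B: What sits on the alkene?

A: C9 is the inner alkene carbon, bonded to one hydrogen and to the methylene on that nitrogen; C1 is the terminal methylene. The drawing shows a closure of a five-membered ring by an aryl radical on an allyl group.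

B: Which bonds change?

A: C9-C5 forms and C1-C9 drops to a single bond. In the product the radical sits on C1, a methylene group attached to the new ring at C9.

B: How far apart are C9 and C5 at the saddle, and how much has the alkene bond stretched there?

A: The computed structure shows C9-C5 measuring 2.24 Å at the saddle point and C1-C9 at 1.35 Å in the transition state.

B: And the same bonds in the reactant and the product?

A: The calculation shows a C1-C9 separation of 1.32 Å at the start of the path, C1-C9 at 1.48 Å at the product end of the path and C9-C5 at 1.50 Å at the path's product end.

B: What is the barrier, and where does the step lie in energy once the ring is closed?

A: As for the energies, barriers count from the minimum at the start of the path, as gas-phase electronic energy. Both geometries and energies were obtained with OrbMol v2, a neural network potential. This step has a barrier of 4.2 kcal/mol. It comes with a reaction energy of -29.2 kcal/mol from one end of the path to the other. A single initial conformer underlies the barrier. The potential imitates ωB97M-V with def2-TZVPD.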